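Across `C[C:2]#[N+:6][CH2-:1].C[C:3]#[C:5]c1cccc(C#N)c1>>C[C:2]1=[N:6][CH2:1][C:5](c2cccc(C#N)c2)=[C:3]1C`, two bonds have to be made, C2-C3 and C1-C5, and no link between two atoms has to be broken outright.

The step drawn here, read from left to right, is a 1,3-dipolar cycloaddition of a nitrile ylide to an alkyne.

What are the two molecules on the left? The nitrile ylide `[CH2-:1][N+:6]#[C:2]C` has a methylene end, C1, drawn with a formal negative charge. Its central atom, N6, bears a formal positive charge and is joined by a triple bond to C2, which carries a methyl group. The alkyne `C[C:3]#[C:5]c1cccc(C#N)c1` has its triple bond between C3 and C5. A methyl group stands on C3, and C5 carries a benzene ring with a cyano group meta to the alkyne.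

What is the single molecule on the right? The product `CC1=NCC(c2cccc(C#N)c2)=C1C` is a neutral compound with no formal charges, built around a five-membered ring of four carbon atoms and one nitrogen atom.

Which atoms of the two molecules meet? The methylene end C1 joins C5, the carbon that carries the benzene ring, and C1-C5 is a new bond. C2 joins the methyl-bearing C3, and C2-C3 closes the ring.

What has become of the two triple bonds? C3-C5, triple in the alkyne, is drawn as a double bond in the ring. The link from N6 to C2, triple in the ylide, is drawn as a double bond in the ring as well.

Geometries, harmonic frequencies and energies are all computed at B3LYP-D3(BJ)/def2-SVP in the gas phase; throughout this class two molecules become one; a reaction energy here is the product side's energy less the reactant side's, taken between the separate, relaxed molecules of the two sides; each species counts as an ideal gas at 1 atm, 298.15 K. This step has an electronic reaction energy of -90.9 kcal/mol; in free energy it stands at -70.6 kcal/mol: a correction of +20.3 kcal/mol. Two molecules end as one, so free motion has turned into vibration: the entropy term alone comes to +16.4 kcal/mol; the remaining +3.9 kcal/mol of the correction comes from zero-point energy and thermal enthalpy. Whatever the class, over 22,021 computed steps in which two molecules become one, the largest with 28 non-hydrogen atoms, +18.1 kcal/mol is the median correction, and from +16.1 kcal/mol to +19.7 kcal/mol lie four in five; for a step whose class is not counted, that gives: electronic reaction energy plus 18.1 kcal/mol, margin 2.0 kcal/mol. That margin comes from the classes counted, most of them cycloadditions, and does not hold for every class: many steps that join two molecules add only about 15 kcal/mol. The 296 steps counted for this class have their median correction at +19.5 kcal/mol, and four in five of the corrections lie between +18.7 kcal/mol and +20.5 kcal/mol; the step told here stands inside that range. Knowing the class sharpens the estimate: add 19.5 kcal/mol to the electronic reaction energy of a further step to reach the one in free energy, margin 1.0 kcal/mol, as far as that range reaches from the median; neither margin says how accurate a reaction energy is at this level: each measures the spread of the correction. Worked on this step, the rule by the count of molecules gives -72.8 kcal/mol; computed: -70.6 kcal/mol; 2.2 kcal/mol apart, outside the count's margin of 2.0 kcal/mol. By the class's rule the estimate is -90.9 kcal/mol plus 19.5 kcal/mol, or -71.4 kcal/mol: a gap of 0.8 kcal/mol to the computed -70.6 kcal/mol, inside that rule's margin of 1.0 kcal/mol; the nearer estimate is the class's.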